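Start with the drawing. The nucleophile `CC[S-:3]` is an ethyl chain ending in a sulfur, S3, that carries a formal negative charge. The electrophile `CC(=O)[CH2:7][Br:9]` has a methylene carbon, C7, bonded to bromine Br9 on one side and to the carbonyl carbon of an acetyl group on the other. The S3-C7 bond forms and the C7-Br9 bond breaks, giving `CCSCC(C)=O` and `[Br-]`.

From these structures the forecaster expected an easy substitution. The forecaster reasoned that the carbonyl group next to the reacting carbon would spread the charge at the saddle point and bring the barrier below that of a plain primary bromide. It reasoned that bromide should leave readily and that a polarizable thiolate would pay only a slight price for shedding solvent on approach. For the energy of the whole step, the forecaster argued that the new bond to sulfur would be stronger than the bond to bromine. It thought that the negative charge would be better accommodated on bromine, so a release of energy was expected.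

Before any energy, the convention: what follows is electronic energy at ωB97M-V/def2-TZVP on geometries from B3LYP-D3(BJ)/ma-def2-SVP (with p functions on hydrogen) in a conductor-like polarizable continuum model of acetonitrile wherever nothing else is named, with each barrier counted from the separated molecules; the geometries were optimised in that medium too. On that footing the saddle point has a barrier in electronic energy above the separated molecules at ωB97M-V/def2-TZVP//B3LYP-D3(BJ)/ma-def2-SVP (with p functions on hydrogen) in a conductor-like polarizable continuum model of acetonitrile that comes to -1.6 kcal/mol. On the height of the climb, the blind forecast of 8.0 kcal/mol for the barrier in electronic energy above the separated molecules at ωB97M-V/def2-TZVP//B3LYP-D3(BJ)/ma-def2-SVP (with p functions on hydrogen) in a conductor-like polarizable continuum model of acetonitrile lies 9.6 kcal/mol over the calculated value. The two products together correspond to a reaction energy of -43.7 kcal/mol in electronic energy between the separate, relaxed molecules of the two sides at ωB97M-V/def2-TZVP//B3LYP-D3(BJ)/ma-def2-SVP (with p functions on hydrogen) in a conductor-like polarizable continuum model of acetonitrile. The blind forecast of -16.0 kcal/mol for the reaction energy in electronic energy between the separate, relaxed molecules of the two sides at ωB97M-V/def2-TZVP//B3LYP-D3(BJ)/ma-def2-SVP (with p functions on hydrogen) in a conductor-like polarizable continuum model of acetonitrile lies 27.7 kcal/mol over the calculated value.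

The same saddle point can be quoted from another starting point. The two partners form a complex on their way to reaction, and from there the calculation finds a barrier in electronic energy above the complex of the two partners at ωB97M-V/def2-TZVP//B3LYP-D3(BJ)/ma-def2-SVP (with p functions on hydrogen) in a conductor-like polarizable continuum model of acetonitrile that comes to 1.6 kcal/mol. At the level of the geometries themselves, counted from the complex of the two partners the barrier in electronic energy at B3LYP-D3(BJ)/ma-def2-SVP (with p functions on hydrogen) in a conductor-like polarizable continuum model of acetonitrile is 6.2 kcal/mol higher than counted from the separated molecules. The depth of the complex is no sharp number here: in a double-zeta basis close partners borrow each other's basis functions, and that lowers both the complex and the transition state by a few kcal/mol against the separated molecules.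

Next, the method is varied on fixed geometries: the barrier in electronic energy above the separated molecules in a conductor-like polarizable continuum model of acetonitrile, always with the saddle point and the minima on both sides as optimised at B3LYP-D3(BJ)/ma-def2-SVP (with p functions on hydrogen), comes to -6.1 kcal/mol at B3LYP-D3(BJ)/ma-def2-SVP (with p functions on hydrogen), -2.4 kcal/mol at M06-2X/def2-TZVP, -6.1 kcal/mol at PBE0-D3(BJ)/def2-TZVP and -1.6 kcal/mol at ωB97M-V/def2-TZVP.

What remains is the medium. Three continuum models were set against the isolated system. For the acetonitrile model, going from the gas phase to a conductor-like polarizable continuum model of acetonitrile at B3LYP-D3(BJ)/ma-def2-SVP (with p functions on hydrogen), both on the geometries optimised in a conductor-like polarizable continuum model of acetonitrile, in electronic energy, raises the barrier, counted from the separated molecules, by 21.7 kcal/mol. With the dichloromethane model, going from the gas phase to a conductor-like polarizable continuum model of dichloromethane at B3LYP-D3(BJ)/ma-def2-SVP (with p functions on hydrogen), both on the geometries optimised in a conductor-like polarizable continuum model of acetonitrile, in electronic energy, raises the barrier, counted from the separated molecules, by 19.6 kcal/mol. Finally, going from the gas phase to a conductor-like polarizable continuum model of water at B3LYP-D3(BJ)/ma-def2-SVP (with p functions on hydrogen), both on the geometries optimised in a conductor-like polarizable continuum model of acetonitrile, in electronic energy, raises the barrier, counted from the separated molecules, by 22.1 kcal/mol. At this level, and counted from the separated molecules, the price for shedding solvent is larger than the slight one that the forecaster expected.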